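Groups at the reacting atoms first, straight off the drawing: `CN[N:4]=[CH2:5].C[N:1](C)[CH2:6]C>>CN[N:4]([CH2:5][N:1](C)C)[CH2:6]C`. The left partner, `[CH2:5]=[N:4]NC`, is a hydrazone of formaldehyde. C5 is a methylene end with two hydrogens, double-bonded to N4, and N4 carries a further nitrogen, the outer nitrogen, which bears one hydrogen and a methyl group. The right partner, `C[CH2:6][N:1](C)C`, is a tertiary amine. N1 carries two methyl groups and an ethyl group, and C6 is the methylene carbon of that ethyl group, with a methyl group and two hydrogens on it. None of the species drawn carries a formal charge. By its class are meant the steps of two public data sets, computed anew, that share its pattern of bonds formed, broken and changed in order between the same elements.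

Now the step itself. Two molecules enter and one leaves, with nothing split off. In this one step N1-C5 forms, C6-N4 forms, C6-N1 breaks and C5-N4 drops to a single bond. So the ethyl group changes nitrogens: it starts on N1 and ends on N4, and C6 keeps its methyl group and its two hydrogens. The two methyl groups on N1 are bystanders, and so is the outer nitrogen with its hydrogen and its methyl group: the drawing shows the same bonds on them on both sides. At the saddle point the reacting atoms N1, C5, N4 and C6 form a ring of four atoms. New in the product, `C[CH2:6][N:4]([CH2:5][N:1](C)C)NC`: N4 bears the ethyl group, C5 and the outer nitrogen, all by single bonds, and C5 is a methylene linking N4 to N1, which keeps its two methyl groups.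

Geometries from B3LYP-D3(BJ)/def2-SVP; on them electronic energies in the gas phase, barriers from the separated molecules. 75.9 kcal/mol at B3LYP/def2-SVP, 68.3 kcal/mol at B3LYP-D3(BJ)/def2-SVP: this step's barrier moves by -7.6 kcal/mol between the two. That move has a median of -6.7 kcal/mol in its class (106 steps computed alike) and runs from -8.1 kcal/mol to -5.1 kcal/mol in eight of ten: this step lies inside that span. A next step of this class computed alike: its barrier at B3LYP/def2-SVP plus the class's median, give or take 1.6 kcal/mol, is what to expect at B3LYP-D3(BJ)/def2-SVP: it held in eight of ten or more of these steps. For this step the sum is 69.2 kcal/mol and the barrier at B3LYP-D3(BJ)/def2-SVP 68.3 kcal/mol: 0.9 kcal/mol apart, within the allowance; with nothing added the two barriers lie 7.6 kcal/mol apart; this step is one of the 106 steps counted.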